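In `c1cc([N+:1](=[CH2:2])[CH-:8]/[CH:4]=[CH:9]\[CH3:5])ccn1>>c1cc([N:1]([CH3:2])/[CH:8]=[CH:4]\[CH:9]=[CH2:5])ccn1`, the left side has C2 as a methylene end, double-bonded to N1. N1 also carries the pyridine ring and C8, and it bears the formal positive charge, while C8 bears the formal negative one. From C8 the chain runs through C4 to C9, with C9-C4 drawn as a cis double bond. C5 is a methyl group on C9, and H5 is one of its hydrogens.

As drawn, from left to right, this step is a [1,6] shift of hydrogen from a methyl group, cis to the dipole on the far carbon of the vinyl group, to the methylene end of a vinyl azomethine ylide, giving an N-methyl-1-aminodiene.

Which bonds have to change? H5-C5 breaks and H5-C2 forms. In the same step, C5-C9 rises to a double bond and C4-C8 rises to a double bond. C9-C4 drops to a single bond, and N1-C2 drops to a single bond.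

How long are the two bonds to H5 at the transition state? The optimised structure has lengths of 1.58 Å for H5-C2 and 1.25 Å for H5-C5 at the transition state.

How far has each of them come? Here, by bond order is meant the Wiberg bond order in the IAO basis, by charge the IAO charge, at B3LYP-D3(BJ)/def2-SVP. H5-C2 has covered 28% of the way to its product bond order at the transition state, and H5-C5 has covered 29% of the way to its product bond order. At the transition state, H5-C5 and H5-C2 are about equally far along.

What has happened along the chain by then? The saddle point shows C5-C9 with a bond order of 1.26 at the transition state, C4-C8 with a bond order of 1.40 and C9-C4 with a bond order of 1.50. At the nitrogen end stands N1-C2 with a bond order of 1.22.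

Does the travelling hydrogen change its charge on the way? H5 carries a charge of 0.13 e on H5 at the reactant end of the path and a charge of 0.13 e on H5 at the transition state.

Where does the saddle point lie between reactant and product? The two forming and breaking bonds have made 28% of their change in bond order on average. This is an early transition state, and the path runs in one stage.

How high is the climb? For the energies, here the level is ωB97M-V/def2-TZVP//B3LYP-D3(BJ)/def2-SVP in the gas phase, energies are told in free energy (harmonic, 1 atm) and a barrier is measured from the reactant at its lowest located minimum, save where something else is named. The calculation gives a barrier of 8.7 kcal/mol at ωB97M-V/def2-TZVP//B3LYP-D3(BJ)/def2-SVP in the gas phase, in free energy (harmonic, 1 atm), above the reactant at its lowest located minimum.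

Where does the step end? It closes with a reaction energy of -31.1 kcal/mol at ωB97M-V/def2-TZVP//B3LYP-D3(BJ)/def2-SVP in the gas phase, in free energy (harmonic, 1 atm), between the reactant and the product, each at its lowest located minimum.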